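`COc1ccccc1[C:3]#[N+:1][O-:9].C1[CH:8]=[CH:2]1`

Five atoms make up the ring in which the bonds change: C3, N1 and O9 from one molecule, C8 and C2 from the other. The aromatic molecule is `COc1ccccc1C#[N+][O-]`. Its benzene ring has two substituents on neighbouring ring carbons. One is a methoxy group. The other is a short chain of carbon, nitrogen and oxygen, labelled here as `COc1ccccc1[C:3]#[N+:1][O-:9]`. C3 is attached to the benzene ring and is triply bonded to N1. N1 carries a formal plus charge, and O9, bonded to N1, carries a formal minus charge. The methoxy group therefore stands on the ring carbon next to the one that holds C3, and it is bonded to none of the five atoms named above.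

The other molecule, `C1=CC1`, is a three-membered carbon ring with one double bond. In labels it is `C1[CH:8]=[CH:2]1`. The double bond joins C8 and C2, each of which carries one hydrogen, and a methylene group bridges the two. This molecule has no other substituent.

The whole change is drawn as `COc1ccccc1[C:3]#[N+:1][O-:9].C1[CH:8]=[CH:2]1>>COc1ccccc1[C:3]1=[N:1][O:9][C@@H:2]2C[C@H:8]12`. In this one step, the new bond C3-C8 forms and the new bond O9-C2 forms, closing the ring. C3-N1 drops to a double bond, C8-C2 drops to a single bond, and the formal charges on N1 and O9 are gone.

The product is `COc1ccccc1[C:3]1=[N:1][O:9][C@@H:2]2C[C@H:8]12`. It has two rings sharing one carbon-carbon bond: a five-membered ring with nitrogen and oxygen as neighbours, and a three-membered carbon ring. In it, C3 still holds the benzene ring, with the methoxy group on the neighbouring ring carbon. C8 and C2 are the two shared carbons, each still with its hydrogen, and the methylene group still bridges them. O9 sits on C2 and C3 on C8.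

54 reactions that we have computed ourselves make up a card of this reaction's class: each, as drawn, a 1,3-dipolar cycloaddition of a nitrile oxide to an alkene, each with a path that joins its two ends; all of them pair a nitrile oxide with a cyclopropene. The level is ωB97M-V/def2-TZVP//B3LYP-D3(BJ)/def2-SVP in the gas phase, the energies are electronic, and a barrier counts from the separated molecules. From 8.6 kcal/mol to 12.7 kcal/mol run the middle eight tenths of the card's barriers; the median of all is 9.7 kcal/mol. As an estimate for a member left out, the median of the others has a mean absolute error of 1.4 kcal/mol; for 70% of the members it lies within two kcal/mol. Left out in its turn, this reaction is given 9.7 kcal/mol. The calculation gives a barrier of 9.7 kcal/mol. Against the card's middle eight tenths this barrier lies inside the span. The estimate came out exactly right, to the tenth; the card's mean error is 1.4 kcal/mol. At the saddle point, for C3-C8 eight of ten of the card's reactions have 2.26 Å to 2.31 Å, the card estimates 2.28 Å, and the calculation gives 2.25 Å; for O9-C2 eight of ten of the card's reactions have 2.35 Å to 2.52 Å, the card estimates 2.43 Å, and the calculation gives 2.40 Å. The saddle point is early, judged by how far the bond changes have come.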